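`C[N:3]([SiH3:7])[CH:4]=[O:1]`

The single change sits on C4: in `CN([SiH3])C=O` this carbon carries a hydrogen, and in `CN([SiH3])C(=O)c1ccc([N+](=O)[O-])cc1` it carries a 4-nitrophenyl group. Everything else in the two structures is alike.

What happens to them? The reaction is drawn for the hydrogen member as `C[N:3]([SiH3:7])[CH:4]=[O:1]>>C/[N:3]=[CH:4]/[O:1][SiH3:7]`, and for the 4-nitrophenyl member as `C[N:3]([SiH3:7])[C:4](c1ccc([N+](=O)[O-])cc1)=[O:1]>>C/[N:3]=[C:4](\c1ccc([N+](=O)[O-])cc1)[O:1][SiH3:7]`. The silyl group moves from nitrogen to oxygen. Si7-O1 forms and Si7-N3 breaks, while N3-C4 rises to a double bond and C4-O1 drops to a single bond.

Where does the varied group stand relative to this change? C4 neither gains nor loses a neighbour, and it has no bond to Si7. It is the carbon joined to both N3 and O1, the two atoms that exchange the silicon. The group therefore stands next to both ends of the shift.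

Does a group in that position alter the barrier? For the energies, the level is ωB97M-V/def2-TZVP//B3LYP-D3(BJ)/def2-SVP in the gas phase and the energies are given in electronic energy, unless something else is named; a barrier is counted from the reactant at its lowest located minimum. From the hydrogen member to the 4-nitrophenyl member the barrier in electronic energy above the reactant at its lowest located minimum at ωB97M-V/def2-TZVP//B3LYP-D3(BJ)/def2-SVP in the gas phase goes down by 3.0 kcal/mol, from 13.9 kcal/mol to 10.9 kcal/mol.

What does each member's transition state look like? Bond orders are Wiberg bond orders in the IAO basis, at B3LYP-D3(BJ)/def2-SVP. O1 is bonded to C4, and it takes up the silicon. The next bond to ask about is Si7-O1: how long is it, and how far has it come? N3 is bonded to C4 too, and it gives the silicon up. Then comes Si7-N3, with the same two questions. And how evenly do the two bonds change? Across the pair, the two members are about the same in the Si7-O1 distance, the Si7-N3 distance, the mean share of their change in bond order that the two forming and breaking bonds have made and the synchronicity, all at the transition state. As to the place on the path, the transition state is central in both members.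

Where does the step end? The products are `C/N=C/O[SiH3]` and `C/N=C(/O[SiH3])c1ccc([N+](=O)[O-])cc1`, each with the silyl group on oxygen. The reaction energy in electronic energy between the separate, relaxed molecules of the two sides at ωB97M-V/def2-TZVP//B3LYP-D3(BJ)/def2-SVP in the gas phase for the hydrogen member, 2.6 kcal/mol, and that for the 4-nitrophenyl member, 2.9 kcal/mol, are about the same.

One question remains: how does the gap between the members look with the method used for the geometries? The barrier in electronic energy above the reactant at its lowest located minimum at B3LYP-D3(BJ)/def2-SVP in the gas phase for the hydrogen member, 16.5 kcal/mol, is higher than that for the 4-nitrophenyl member, 12.6 kcal/mol.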